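A: The step as drawn is `COC(=O)C[C:6]1=[CH:4][C@:5](C)([C:1](=O)OC)[CH:2]=[CH:7]1>>COC(=O)C[C:6]1=[CH:7][CH:2]=[C:5](C)[C@H:4]1[C:1](=O)OC`. C5 carries a methyl group and C1, the carbonyl carbon of a methyl ester group. Its ring neighbours C4 and C2 each carry one hydrogen.

B: Go on round the ring.

A: C6, next to C4, bears a methylene group that leads to a second methyl ester group, and C7, between C6 and C2, carries one hydrogen. The drawn ring has five carbon atoms and two double bonds. Those double bonds join C4 to C6 and C2 to C7, which leaves C5 as the one ring atom with four single bonds.

B: Now name the bonds that change in the drawing.

A: C1-C5 breaks and C1-C4 forms, so C1 ends up on the neighbouring ring atom with its ester group intact. Around the ring, C4-C6 drops to a single bond, C7-C2 drops to a single bond, C5-C2 rises to a double bond and C6-C7 rises to a double bond.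

B: Read the new ring for me.

A: C4 now bears its hydrogen and C1, with C5 and C6 as its ring partners, and it is the one ring atom with four single bonds. C5 keeps its methyl group and has a double bond to C2. C6 keeps its side chain and has a double bond to C7, with C7-C2 as the single bond between the two double bonds.

B: What class of step is this, as drawn?

A: As drawn, from left to right, this step is a [1,5]-sigmatropic shift of an acyl group around a cyclopentadiene ring.

B: Then follow C1 along the path.

A: What follows is electronic energy at B3LYP-D3(BJ)/def2-SVP in the gas phase wherever nothing else is named, with each barrier counted from the minimum at the reactant end of the path. The bond orders are of Wiberg's kind, in the IAO basis. The path runs in one stage.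

B: Start with C1 and its distances to C4 and C5.

A: At 2% of the stretch of the path in which the bonds change the electronic energy at B3LYP-D3(BJ)/def2-SVP in the gas phase is 6.2 kcal/mol above the minimum at the reactant end of the path, with C1-C4 at 2.26 Å (bond order 0.06), C1-C5 at 1.57 Å (0.86).

B: How high does the path go?

A: The calculation gives a barrier of 24.7 kcal/mol in electronic energy above the minimum at the reactant end of the path at B3LYP-D3(BJ)/def2-SVP in the gas phase. Beside it stands a barrier of 28.0 kcal/mol in electronic energy above the minimum at the reactant end of the path at ωB97M-V/def2-TZVP//B3LYP-D3(BJ)/def2-SVP in the gas phase.

B: Where does the transition state lie?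

A: The transition state lies at 53% of the stretch of the path in which the bonds change.

B: How far have the bond changes come there?

A: Judged by how far the bond changes have come at the transition state, 49% on average (under 40% early, over 60% late), the transition state is central; the per cent of the stretch says where it lies on the way, which is another measure.

B: Take C1 with C4 and C5 once more.

A: At 97% of the stretch of the path in which the bonds change the electronic energy at B3LYP-D3(BJ)/def2-SVP in the gas phase is 2.4 kcal/mol above the minimum at the reactant end of the path, with C1-C4 at 1.55 Å (bond order 0.88), C1-C5 at 2.27 Å (0.06). At 97% of that stretch the path is not yet at its end: the energy there lies 9.5 kcal/mol above the minimum at the product end of the path. The step has a -7.1 kcal/mol reaction energy in electronic energy between the minima at the two ends of the path at B3LYP-D3(BJ)/def2-SVP in the gas phase.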